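Good morning, and look at this step with me: `C[N:8]([SiH3:4])[C:1](c1ccc(Br)cc1)=[O:7]>>C/[N:8]=[C:1](\c1ccc(Br)cc1)[O:7][SiH3:4]`.

The forecaster thought that silicon should be able to reach across from N8 to O7 while staying bound to both. The forecaster pictured a transition state in which Si4 would span those two atoms, with C1 as the remaining corner.

The step drawn here, read from left to right, is a 1,3-shift of a silyl group from nitrogen to oxygen.

You can read the rest off the drawing. In the reactant Si4 is bonded to N8, which also carries the methyl group, and C1 carries the bromophenyl ring and the doubly bonded O7. On the way to the product the Si4-O7 bond forms, the Si4-N8 bond is lost, C1-O7 drops to a single bond and N8-C1 rises to a double bond.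

So how hard should this be? The forecaster argued that silicon would tolerate such an arrangement far better than carbon would. The forecaster judged that the para bromine would make O7 marginally less nucleophilic toward silicon, and that this should have a small effect on the barrier. The methyl group on nitrogen was expected to leave the picture unchanged. The forecaster reasoned that the three hydrogens on silicon would leave it open and electrophilic, and that this would help the oxygen approach. From these points the forecaster arrived at one figure for the barrier.

What about the two bonds at silicon? The forecaster assumed a symmetric transition state, with both partial bonds stretched by comparable amounts beyond their equilibrium lengths. It expected a definite distance for each, with Si4-N8 slightly the longer of the two. The forecaster reasoned that the two bonds would be extended to similar degrees and that the overall energy change should be modest. The forecaster concluded that the transition state would sit roughly midway along the path.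

Now let us turn to the calculation.

The setting, unless another is named: electronic energy, ωB97M-V/def2-TZVP//B3LYP-D3(BJ)/def2-SVP, the gas phase, with a barrier measured from the reactant at its lowest located minimum.

How high is the climb? The calculation arrives at a 10.1 kcal/mol barrier at ωB97M-V/def2-TZVP//B3LYP-D3(BJ)/def2-SVP in the gas phase, in electronic energy, above the reactant at its lowest located minimum. The blind forecast of 24.0 kcal/mol for the barrier in electronic energy above the reactant at its lowest located minimum at ωB97M-V/def2-TZVP//B3LYP-D3(BJ)/def2-SVP in the gas phase proved 13.9 kcal/mol too high.

And how do the two ends of the step compare? Between them stands a reaction energy of 3.1 kcal/mol at ωB97M-V/def2-TZVP//B3LYP-D3(BJ)/def2-SVP in the gas phase, in electronic energy, between the reactant and the product, each at its lowest located minimum.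

Now for the saddle point itself, which has a single imaginary frequency of 267i cm-1. Along the path the bonds change in one stage.

Take the bond that has to break. Along the path you meet Si4-N8 at 1.80 Å at the reactant end of the path, then Si4-N8 at 2.01 Å at the transition state. The forecast of 2.05 Å for Si4-N8 proved 0.04 Å too long, which counts as a hit.

Now take the new bond on the oxygen side. The optimised structure has Si4-O7 at 1.92 Å, then Si4-O7 at 1.72 Å at the product end of the path. The blind forecast of 2.00 Å for Si4-O7 at the transition state proved 0.08 Å too long, which counts as a hit.

How far have the bonds come at the saddle point? To answer that you need the terms of the description. The charges are IAO charges and the bond orders are of Wiberg's kind, in the IAO basis, at B3LYP-D3(BJ)/def2-SVP.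

At the silicon the calculation assigns a bond order of 0.46 for Si4-O7 at the transition state and a bond order of 0.47 for Si4-N8. Inside the carbon-centred unit you find a bond order of 1.52 for N8-C1 and a bond order of 1.26 for C1-O7.

What do the atoms carry? Nitrogen goes from a charge of -0.43 e on N8 at the reactant end of the path to a charge of -0.35 e on N8 at the transition state. Oxygen goes from a charge of -0.48 e on O7 at the reactant end of the path to a charge of -0.54 e on O7 at the transition state. Silicon goes from a charge of 0.75 e on Si4 at the reactant end of the path to a charge of 0.79 e on Si4 at the transition state.

Now look at the motion across the saddle point: Si4-O7 makes up 53% of the stretching of the two forming and breaking bonds in the imaginary mode, and Si4-N8 makes up 47% of the stretching of the two forming and breaking bonds in the imaginary mode.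

Finally, the progress of each bond. Si4-O7 stands at 60% of its change in bond order at the transition state, and Si4-N8 stands at 46% of its change in bond order. On average the two forming and breaking bonds stand at 53% of their change in bond order. Beside these figures stands a synchronicity of 0.87 at the transition state. The blind forecast that the transition state would be central holds: this is a central transition state.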